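For the step `C/[N:7]=[N+:3](\C)[N-:9]C(=O)C(F)(F)F.C[Se][CH:2]=[CH2:8]>>C[Se][C@H:2]1[N:9](C(=O)C(F)(F)F)[N:3](C)[N:7](C)[CH2:8]1`, which bonds change between the labelled atoms, and what barrier does the calculation find? On the three-nitrogen chain of `C/[N:7]=[N+:3](\C)[N-:9]C(=O)C(F)(F)F`, N7 carries a methyl group and is joined by a double bond to N3; N3 carries another methyl group and the formal positive charge; N9 carries the formal negative charge and a trifluoroacetyl group, whose carbonyl carbon stands directly on it. In `[CH2:8]=[CH:2][Se]C`, C2 carries one hydrogen and a methylseleno group, attached through selenium, while C8 is a methylene end; a double bond joins C2 and C8. The step drawn here, read from left to right, is a 1,3-dipolar cycloaddition of an azimine to an alkene. The ends of the chain, N7 and N9, are the atoms that meet the two alkene carbons, and N3 is the middle atom. N7-C8 forms, joining the methyl-bearing end of the chain to the methylene end of the alkene. N9-C2 forms, joining the nitrogen that bears the trifluoroacetyl group to the carbon that bears selenium. N7-N3 drops to a single bond, and C8-C2 drops to a single bond. The saddle point is endo, the methylseleno group being the reference, and there the reacting atoms form a ring of five atoms. What is new in `C[Se][C@@H:2]1[CH2:8][N:7](C)[N:3](C)[N:9]1C(=O)C(F)(F)F` is an uncharged, saturated five-membered ring of three nitrogens and two carbons, with C2 as a stereocentre as drawn. In this class two molecules meet at the saddle point; level, geometries and harmonic frequencies: B3LYP-D3(BJ)/def2-SVP, gas phase; both barriers count from the separated molecules. To the electronic barrier is added the change in zero-point energy, the energy that a molecule's vibrations keep even at absolute zero. This step's barrier is 2.2 kcal/mol in electronic energy and 3.5 kcal/mol with zero-point energy: a correction of +1.3 kcal/mol. 198 steps of the class are counted: their median correction is +1.6 kcal/mol, and four of five run from +1.2 kcal/mol to +2.0 kcal/mol; this step's correction lies inside that range. With only the electronic barrier of a further step in hand: add 1.6 kcal/mol, keep 0.4 kcal/mol as margin; at least four of five counted steps lay inside. For this step the sum is 3.8 kcal/mol, the computed barrier 3.5 kcal/mol: a gap of 0.3 kcal/mol, inside the margin. With the geometries unchanged, a better level, ωB97M-V/def2-TZVP, gives this step an electronic barrier of 9.6 kcal/mol.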